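The reaction under discussion is drawn as `F[C:6]([CH:7]=[CH2:8])=[CH2:4].C[C:9](C)=[CH:5]C(=O)C(F)(F)F>>C[C:9]1(C)[CH2:4][C:6](F)=[CH:7][CH2:8][C@@H:5]1C(=O)C(F)(F)F`. In `[CH2:8]=[CH:7][C:6](=[CH2:4])F` a fluorine atom sits on C6, an inner carbon of the diene, directly bonded to the terminal carbon C4; the other terminal carbon, C8, carries hydrogens alone. In `C[C:9](C)=[CH:5]C(=O)C(F)(F)F` C9 bears two methyl groups, and C5 carries a hydrogen and the trifluoroacetyl group. As drawn, from left to right, this step is a Diels-Alder reaction.

C8-C5 and C4-C9 are the two bonds that form. C6-C4, C8-C7 and C5-C9 each drop to a single bond, and C7-C6 rises to a double bond. The saddle point in question is the exo one, with the trifluoroacetyl carbonyl group s-cis to the C5-C9 double bond, and its reacting atoms form a ring of six atoms. How high is the barrier at this saddle point? From what starting point is it counted, how far does the figure move from one level of theory to another, and what becomes of it in a continuum medium?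

Unless something else is named, an energy here is an electronic energy at ωB97M-V/def2-TZVP on geometries from B3LYP-D3(BJ)/def2-SVP in the gas phase and a barrier is counted from the separated molecules. The calculation assigns the step a barrier of 19.8 kcal/mol at ωB97M-V/def2-TZVP//B3LYP-D3(BJ)/def2-SVP in the gas phase, in electronic energy, above the separated molecules. The two partners also form a complex at the reactant end of the path, and this minimum is a starting point of its own. Counted from it, the saddle point has a barrier of 23.2 kcal/mol at ωB97M-V/def2-TZVP//B3LYP-D3(BJ)/def2-SVP in the gas phase, in electronic energy, above the complex of the two partners.

The gap between the two zeros can also be read at the level of the geometries. Counted from the complex of the two partners the barrier in electronic energy at B3LYP-D3(BJ)/def2-SVP in the gas phase is 6.0 kcal/mol higher than counted from the separated molecules. The depth of the complex is no sharp number here: in a double-zeta basis close partners borrow each other's basis functions, and that lowers both the complex and the transition state by a few kcal/mol against the separated molecules.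

The structures now stay fixed while the level changes. Level after level on the same structures (the saddle point and the minima on both sides, from B3LYP-D3(BJ)/def2-SVP), the barrier in electronic energy above the separated molecules in the gas phase reads 13.2 kcal/mol at B3LYP-D3(BJ)/def2-SVP, 12.7 kcal/mol at B3LYP-D3(BJ)/6-31G(d), 15.3 kcal/mol at M06-2X/6-31G(d), 18.5 kcal/mol at ωB97X-D/6-311+G(d,p) and 19.8 kcal/mol at ωB97M-V/def2-TZVP. Each value can be set beside the one at the level of the geometries. The first comparison keeps the functional. Set against B3LYP-D3(BJ)/def2-SVP, B3LYP-D3(BJ)/6-31G(d)//B3LYP-D3(BJ)/def2-SVP moves the barrier, counted from the separated molecules, by 0.5 kcal/mol: the two values count as about the same; both barriers are in electronic energy in the gas phase. The next two comparisons change it. Set against B3LYP-D3(BJ)/def2-SVP, M06-2X/6-31G(d)//B3LYP-D3(BJ)/def2-SVP raises the barrier, counted from the separated molecules, by 2.1 kcal/mol; both barriers are in electronic energy in the gas phase. Set against B3LYP-D3(BJ)/def2-SVP, ωB97X-D/6-311+G(d,p)//B3LYP-D3(BJ)/def2-SVP raises the barrier, counted from the separated molecules, by 5.3 kcal/mol; both barriers are in electronic energy in the gas phase.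

The medium comes last, with two continuum models for each of two solvents. The barrier, counted from the separated molecules, moves by 0.7 kcal/mol on the way from the gas phase into a conductor-like polarizable continuum model of acetonitrile, at B3LYP-D3(BJ)/def2-SVP, in electronic energy: the two values count as about the same, and the barrier, counted from the separated molecules, moves by 0.6 kcal/mol on the way from the gas phase into the SMD (solvation model based on density) continuum model of acetonitrile, at B3LYP-D3(BJ)/def2-SVP, in electronic energy: the two values count as about the same. The second solvent is treated with the same two models. The barrier, counted from the separated molecules, moves by 0.4 kcal/mol on the way from the gas phase into a conductor-like polarizable continuum model of toluene, at B3LYP-D3(BJ)/def2-SVP, in electronic energy: the two values count as about the same, and the barrier, counted from the separated molecules, moves by 0.8 kcal/mol on the way from the gas phase into the SMD (solvation model based on density) continuum model of toluene, at B3LYP-D3(BJ)/def2-SVP, in electronic energy: the two values count as about the same.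

The path ends at `CC1(C)CC(F)=CC[C@@H]1C(=O)C(F)(F)F`. The step has a reaction energy of -38.5 kcal/mol at ωB97M-V/def2-TZVP//B3LYP-D3(BJ)/def2-SVP in the gas phase, in electronic energy, between the minima at the two ends of the path. The path shows a reaction energy of -33.4 kcal/mol at B3LYP-D3(BJ)/def2-SVP in the gas phase, in electronic energy, between the minima at the two ends of the path.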